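`C[Si:4](C)(C)[O:6]/[CH:3]=[CH:8]\[C:2](c1ncco1)=[O:5]`

The bond to be made is O5-Si4 and the bond to be broken is O6-Si4, in the reaction `C[Si:4](C)(C)[O:6]/[CH:3]=[CH:8]\[C:2](c1ncco1)=[O:5]>>C[Si:4](C)(C)[O:5]/[C:2](c1ncco1)=[CH:8]\[CH:3]=[O:6]`. Si4 carries three methyl groups on both sides of the arrow and keeps all of them. Nothing enters and nothing leaves, so the two structures are isomers, and the silyl group changes its oxygen within one molecule.

What lies between the two oxygens? In the reactant, O6 is bound to Si4 and to C3. C3 has one hydrogen and a double bond to C8. C8 has one hydrogen and a single bond to C2. C2 has a double bond to O5 and carries the oxazole ring. The path from one oxygen to the other is therefore a chain of five atoms: O6, C3, C8, C2 and O5.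

What must the chain do when the silicon changes ends? C3-O6 rises to a double bond. C2-C8 rises to a double bond. C8-C3 drops to a single bond. O5-C2 drops to a single bond. The chain has two double bonds on each side of the arrow, and they stand at different places.

What has become of the functional groups? The ketone at C2 is now a silyl enol ether, with Si4 on O5. The silyl enol ether at C3 is now an aldehyde, and C3 keeps its hydrogen. The product is `C[Si](C)(C)O/C(=C\C=O)c1ncco1`.

What of the oxazole ring? It is a five-membered ring with one nitrogen and one oxygen, joined to C2 through the carbon between those two ring atoms. Its oxygen is neither O5 nor O6, and none of its bonds is on the list of those that change.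

How high is the barrier to this silyl shift?

Energies are electronic, at B3LYP-D3(BJ)/def2-SVP; the barrier is counted from the minimum at the reactant end of the path; each number in a solvent rests on single points at the gas-phase geometries and is set against the gas phase; 0.5 kcal/mol or less counts as about the same. The calculation finds for the passage of Si4 from O6 to O5 a barrier of 12.0 kcal/mol in the gas phase. In acetonitrile the conductor-like model raises the barrier by 0.1 kcal/mol and SMD lowers it by 0.2 kcal/mol: both count as about the same as in the gas phase. In toluene the conductor-like model leaves the barrier unchanged to the tenth of a kcal/mol and SMD lowers it by 0.1 kcal/mol: both count as about the same as in the gas phase. Between the two solvents in the conductor-like model the barrier differs by 0.1 kcal/mol, which counts as about the same.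

Charges are IAO charges. The labelled atoms are, as drawn, Si4, the oxygens O5 and O6, and the carbons C2, C8 and C3 of the chain; at them O5-Si4 forms, O6-Si4 breaks, C2-C8 and C3-O6 rise to double bonds, and O5-C2 and C8-C3 drop to single bonds. Signs aside, the labelled atoms bear about as much charge at the transition state as at the reactant end of the path. Take 100 steps computed alike whose labelled atoms bear about as much charge, signs aside, at the transition state: acetonitrile in the conductor-like model lowers the barrier in 46 of them, leaves it about the same in 36 and raises it in 18; this step is among the 36 with about the same barrier; in SMD acetonitrile leaves this step's barrier about the same.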